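`[c:1]1([NH:2][C:6](=[O:7])[C:4](c2cn(Cc3ccc(cc3)Cl)c3c2cccc3)=[O:3])nocc1`

The part that moves is C6-N2, the bond from the amide carbon C6 to the nitrogen N2, which bears H2 and the five-membered ring at C1. The structure is this: `[c:1]1([NH:2][C:6](=[O:7])[C:4](c2cn(Cc3ccc(cc3)Cl)c3c2cccc3)=[O:3])nocc1` The step is a rotation about the carbon-nitrogen bond of an N-aryl amide. C6 carries O7 and is bonded to C4, the ketone carbon with O3, and C4 sits on the indole ring. H2 and C1 trade places: H2 is on the side of O7 before the turn, C1 after the turn. A neural network potential named OrbMol v2 gave the energies and structures.

The forecaster began from the amide character of C6-N2: turning it meant breaking the overlap of the nitrogen lone pair with the C6 carbonyl. The electron-poor isoxazole, drawing that lone pair into its own ring, was judged to outweigh the ketone at C4, which made C6 hungrier for electrons, and the barrier was therefore placed below that of a plain secondary amide. The arrangement before the turn was read as the unfavourable one, with the ring at C1 pressed towards the ketone, the ring nitrogen and O3 repelling each other through their lone pairs, and the two carbonyls probably twisting for relief. The arrangement after the turn was read as the usual one, with a ring hydrogen in weak contact with O7, H2 pointing at O3 in a small internal hydrogen bond, and the dipoles better aligned, which placed it well below the first. The forecaster then estimated the cost of the full rotation from the stable form and subtracted that energy gap to reach the climb from the higher minimum. At the transition state the lone pair was taken to be decoupled and N2 to pyramidalise, which was thought to stretch C6-N2 almost to a single bond.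

The scale is gas-phase electronic energy, from the first minimum. The calculation gives a climb of 15.5 kcal/mol to the saddle point and a barrier of 23.8 kcal/mol for the way back. The path was traced from a single starting conformer. The second minimum sits 8.3 kcal/mol below the first. The potential approximates ωB97M-V with def2-TZVPD.

The geometry can be read in order along the path. The torsion O7-C6-N2-H2 goes from about 5° before the turn to 70° at the saddle and to about 180° after the turn. The torsion O7-C6-N2-C1 passes from about -170° through -58° at the saddle point to about 0°. At the transition state H2 and C1 straddle the carbonyl plane and lean toward O7. Before the turn C6-N2 is 1.36 Å, at the transition state 1.44 Å, after the turn 1.35 Å. At the saddle point the total of the bond angles around N2 comes to about 340°; it is 360° before the turn and 360° after the turn. C6-O7 measures 1.20 Å in the transition structure, against 1.21 Å before the turn and 1.21 Å after the turn. Further motions accompany the turn: a turn about N2-C1 comes with the motion, and C6-C4 turns as well on the way. Before the turn the tilt about C6-C4, counted from flat, is about 50°, at the transition state about 45°, after the turn about 0°. At the saddle point the distance H2···O3 measures 3.6 Å; it is 3.8 Å before the turn and 2.1 Å after the turn. Just one of the two ways over the top was followed.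

The forecast can now be scored. The guess for the barrier, 11.0 kcal/mol, was 4.5 kcal/mol too low. The guess for end minus start, -5.5 kcal/mol, ended up 2.8 kcal/mol too high. The forecast of 1.44 Å for the axis at the saddle point met the computed value.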